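First reaction, as drawn: `O[C:1](C[N:5]=[CH2:13])=[O:4]>>O[C:1]12C[N:5]1[CH2:13][O:4]2`. Second reaction, as drawn: `[CH:14](/[C-:11]=[NH2+:12])=[N:8]/[NH2:2]>>[NH:8]([C:14]#[C:11][NH2:12])[NH2:2]`.

Start with the first reaction and read the left side. One molecule goes in, and it is a carboxylic acid. C1 is the acid carbon, with a hydroxyl group on it and a double bond to O4. Next to C1 stands a methylene carbon that carries no label, and that carbon holds N5. N5 is the nitrogen of an imine, joined by a double bond to the methylene end C13. The chain runs from the acid carbon through the unlabelled carbon to N5 and out to C13, with one double bond at each end. No ring is drawn, and no atom carries a formal charge.

Now the right side. Again one molecule, with every atom of the left side still present, but the open chain has closed up into two rings. The new bond C1-N5 forms between the acid carbon and the imine nitrogen. With the unlabelled carbon, C1 and N5 now make a three-membered ring. The new bond C13-O4 forms between the methylene end and the oxygen of the old carbonyl group. C1-O4 drops to a single bond, and C13-N5 drops to a single bond. Walking round C1, N5, C13 and O4 gives a ring of four atoms, and it shares the bond C1-N5 with the three-membered ring. Two bonds form and none breaks; each of the two double bonds remains as a single bond. At the saddle point the reacting atoms form a ring of four atoms.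

What is there at the end that was not there at the start: two rings, a carbon C1 with four single bonds (to the hydroxyl oxygen, O4, N5 and the unlabelled carbon), and a nitrogen N5 with three single bonds to carbon. What is gone: both double bonds, and with them the acid group and the imine group as such. The hydroxyl group on C1 is a bystander in the drawing, and no bond to hydrogen stands among the changes.

The level is ωB97M-V/def2-TZVP on geometries from B3LYP-D3(BJ)/def2-SVP in the gas phase throughout; each barrier is counted from the minimum at the reactant end of the path. Zero-point and thermal terms come from a frequency calculation at B3LYP-D3(BJ)/def2-SVP, at 298.15 K. From electronic energy to free energy, the first reaction's barrier in kcal/mol reads 59.5 (electronic energy), 59.4 (zero-point energy added), 58.4 (enthalpy), 61.4 (free energy, harmonic, 1 atm), 60.7 (free energy, low modes after Grimme, 1 M).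

The second reaction starts from another kind of molecule. One molecule goes in again, a chain of five heavy atoms with no oxygen in it, running N2, N8, C14, C11, N12. N2 is an amino group on N8. N8 holds a double bond to C14, and that end of the molecule is a hydrazone. C14 carries the single hydrogen H14 and is joined to C11. C11 is drawn with a formal minus charge and a double bond to N12, and N12, with two hydrogens of its own, is drawn with a formal plus charge. Overall the molecule is neutral, with its two formal charges on neighbouring atoms.

On the right side the chain keeps its order and the formal charges are gone. The bond N8-H14 forms and the bond C14-H14 breaks: H14 passes from C14 to its neighbour N8. N8-C14 drops to a single bond, and N12-C11 drops to a single bond. C14-C11 is single on the left and triple on the right. N2 stays an amino group on N8, drawn alike on both sides. One bond forms, one breaks, and three others change as drawn. At the saddle point three of the six named atoms form a ring, and a bond that changes lies outside it. What is new at the end: a triple bond, a nitrogen-hydrogen bond on N8, and a molecule with no formal charges. What is gone: the carbon-hydrogen bond on C14 and both double bonds.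

Next to the first reaction, the contrasts start with the elements: carbon, nitrogen and oxygen there, six heavy atoms in all, and carbon and nitrogen alone here, five heavy atoms. The first reaction turns an open chain into two rings; the second reaction leaves an open chain open. The first reaction starts with no formal charges; the second reaction starts with two. In the first reaction every hydrogen stays on the atom that holds it; in the second reaction one hydrogen changes atoms. The common ground is on the drawings too: each molecule, on either side of either reaction, holds five hydrogens, and in both reactions a carbon-nitrogen double bond on the left ends as a single bond on the right.

The second reaction's barrier in kcal/mol: electronic energy 64.4; with zero-point energy 60.8; enthalpy 60.8; free energy (harmonic, 1 atm) 60.9; free energy (low modes after Grimme, 1 M) 60.9.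

Each drawing has one molecule on its left and one on its right. A move of the standard state from 1 atm to 1 M changes neither free-energy barrier: one species goes in and one saddle point comes out in each reaction. What is left of the last step once the standard state is set aside, -0.7 in the first reaction and 0.0 kcal/mol in the second, is the low modes' treatment after Grimme.

Setting the two drawings next to each other, in the second reaction a hydrogen is among the atoms whose bonds form or break, in the first reaction none is; both start from one molecule and end as one; the two are paired because their electronic barriers lie within 5.0 kcal/mol, their heavy atoms within three, they share no molecule and are not of one class.

In electronic energy the second reaction's barrier is the higher by 4.9 kcal/mol; in free energy (low modes after Grimme, 1 M) the two lie within 1.0 kcal/mol of each other: the gap has closed to within that mark. Step by step, the first reaction's barrier less the second's changes by +3.5 with zero-point energy, by -1.0 on the way to enthalpy, by +2.9 on the way to free energy and by -0.7 kcal/mol in the last step: together +4.7 kcal/mol, from -4.9 kcal/mol in electronic energy to -0.2 kcal/mol in free energy (low modes after Grimme, 1 M); a plus raises the first reaction's barrier against the second's. No other step moves the gap as far as zero-point energy does; that step leads in 74 of every 100 pairs of this kind (a hydrogen at the changing bonds in one reaction alone; both from one molecule to one) drawn as this one is, computed alike, in which one step leads at all; what zero-point energy gives, the step to enthalpy takes back in part. With zero-point energy the second reaction's barrier changes by -3.6 and the first reaction's by -0.1 kcal/mol: the lower step, by 3.5 kcal/mol, is the second reaction's.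

The bond C14-H14 sits on the carbon drawn between N8 and C11, and it breaks in the second reaction. In the calculation, the first reaction has five modes above 2,500 cm-1 in the reactant and five at the saddle point; the second has five and four; in both the first count equals the number of bonds to hydrogen atoms; the second reaction has one such mode fewer at its saddle point and one bond to hydrogen that breaks, C14-H14; the first reaction has none fewer and none that breaks. With the stretches of the bonds to hydrogen set apart from everything else, of the two zero-point steps the modes above 2,500 cm-1 give -0.3 in the first reaction and -4.3 kcal/mol in the second, 4.0 kcal/mol apart, the lower in the second reaction; all other modes together give +0.2 in the first and +0.7 kcal/mol in the second. For our pair, with H14 passing from C14 to N8 in the second reaction alone, the zero-point step is the lower where a hydrogen is among the atoms whose bonds form or break, as in 79 of 100 pairs of this kind; here every pair of the kind is counted, whichever step leads, and only the two zero-point steps are compared. The modes above 2,500 cm-1 are the stretches of the bonds to hydrogen; in the second reaction the hydrogen whose bond breaks has no such stretch at the saddle point, and that stretch's zero-point energy comes off the barrier; of the 4.0 kcal/mol that the modes above 2,500 cm-1 put between the two zero-point steps, all other modes together take back 0.5 kcal/mol.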